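`c1cc([C:5](=[O:2])[SiH3:8])ccn1`

Start at the carbon C5. It carries the oxygen O2 through a double bond, the silyl group through Si8, and a pyridine ring at the position opposite the ring nitrogen. Si8 bears three hydrogens besides C5, and O2 has C5 as its one neighbour. C5 is bonded to both O2 and Si8, so these two atoms are two bonds apart.

What does the drawing change? The step runs `c1cc([C:5](=[O:2])[SiH3:8])ccn1>>c1cc([C:5][O:2][SiH3:8])ccn1`. As drawn, from left to right, this step is a 1,2-shift of silicon from carbon to oxygen in an acylsilane. Reading the two sides, Si8-C5 breaks, Si8-O2 forms, and C5-O2 drops to a single bond. C5 is left with two bonds, one to O2 and one to the ring.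

What should that exchange cost? From the structures one would expect silicon to gain by trading carbon for oxygen, and that gain should pay part of the bill. The forecaster reasoned that losing the carbon-oxygen double bond and creating a carbene would be the heavier charge. The oxygen lone pair and the pyridine ring should give the carbene some relief. The forecaster expected the product to lie above the reactant.

And the way across? The forecaster pictured silicon bridging C5 and O2 at the saddle point. It reasoned that the long and flexible bonds of silicon would make this bridge affordable. The saddle point should then lie only a moderate climb above the product.

How high is the saddle point? What follows is electronic energy at ωB97M-V/def2-TZVP on geometries from B3LYP-D3(BJ)/def2-SVP in the gas phase wherever nothing else is named, with each barrier counted from the reactant at its lowest located minimum. On that footing the step needs a 29.8 kcal/mol barrier in electronic energy above the reactant at its lowest located minimum at ωB97M-V/def2-TZVP//B3LYP-D3(BJ)/def2-SVP in the gas phase. The blind forecast of 33.0 kcal/mol for the barrier in electronic energy above the reactant at its lowest located minimum at ωB97M-V/def2-TZVP//B3LYP-D3(BJ)/def2-SVP in the gas phase was 3.2 kcal/mol too high.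

Where else can the count begin? The minimum at the reactant end of the path is a starting point of its own, and from it the calculation has a 29.8 kcal/mol barrier in electronic energy above the minimum at the reactant end of the path at ωB97M-V/def2-TZVP//B3LYP-D3(BJ)/def2-SVP in the gas phase.

What do other levels give on the same structures? On the geometries optimised at B3LYP-D3(BJ)/def2-SVP, the saddle point's and those of the minima on both sides, the barrier in electronic energy above the reactant at its lowest located minimum in the gas phase comes to 36.5 kcal/mol at B3LYP-D3(BJ)/def2-SVP, 32.9 kcal/mol at B3LYP/6-31G(d), 34.3 kcal/mol at B3LYP-D3(BJ)/6-31G(d), 36.6 kcal/mol at ωB97X-D/6-311+G(d,p) and 29.8 kcal/mol at ωB97M-V/def2-TZVP. Each of these can be held against the level of the geometries. In one case, going from B3LYP-D3(BJ)/def2-SVP to B3LYP/6-31G(d)//B3LYP-D3(BJ)/def2-SVP, in electronic energy in the gas phase, lowers the barrier, counted from the reactant at its lowest located minimum, by 3.6 kcal/mol. In a second, going from B3LYP-D3(BJ)/def2-SVP to B3LYP-D3(BJ)/6-31G(d)//B3LYP-D3(BJ)/def2-SVP, in electronic energy in the gas phase, lowers the barrier, counted from the reactant at its lowest located minimum, by 2.2 kcal/mol. In a third, going from B3LYP-D3(BJ)/def2-SVP to ωB97X-D/6-311+G(d,p)//B3LYP-D3(BJ)/def2-SVP, in electronic energy in the gas phase, moves the barrier, counted from the reactant at its lowest located minimum, by 0.1 kcal/mol, which counts as about the same.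

Where does the step lead? The path has a reaction energy in electronic energy between the minima at the two ends of the path at B3LYP-D3(BJ)/def2-SVP in the gas phase that comes to 33.5 kcal/mol. It also has a reaction energy in electronic energy between the minima at the two ends of the path at ωB97M-V/def2-TZVP//B3LYP-D3(BJ)/def2-SVP in the gas phase that comes to 27.0 kcal/mol. The two sides show a reaction energy in electronic energy between the separate, relaxed molecules of the two sides at ωB97M-V/def2-TZVP//B3LYP-D3(BJ)/def2-SVP in the gas phase that comes to 27.0 kcal/mol. The blind forecast of 23.0 kcal/mol for the reaction energy in electronic energy between the separate, relaxed molecules of the two sides at ωB97M-V/def2-TZVP//B3LYP-D3(BJ)/def2-SVP in the gas phase was 4.0 kcal/mol too low.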